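Bonds to make and break, read off `CO[B:7](OC)[CH2:1][CH:4]=[CH2:8].FC(F)[CH:5]=[O:3]>>CO[B:7](OC)[O:3][C@@H:5](C(F)F)[CH2:8][CH:4]=[CH2:1]`: C8-C5 and B7-O3 form, C1-B7 breaks. As drawn, from left to right, this step is an allylboration of an aldehyde.

Now the two molecules. The boron partner is `[CH2:8]=[CH:4][CH2:1][B:7](OC)OC`: B7 carries two methoxy groups and an allyl chain, attached through the methylene carbon C1. C4 is the middle carbon of that chain, and C8 is its methylene end, joined to C4 by the double bond. The aldehyde is `[O:3]=[CH:5]C(F)F`: C5 is the carbonyl carbon, double-bonded to O3, and it bears one hydrogen and a difluoromethyl group. The two fluorines stand on the carbon next to C5, which is itself outside the bonds that change. Neither molecule has a ring, and neither carries a formal charge as drawn.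

Next, the changes along the chain and the carbonyl. C8, the end of the chain that carries no boron, bonds to C5, and O3 bonds to B7. C1-B7 breaks. C8-C4 drops to a single bond, C4-C1 rises to a double bond, and O3-C5 drops to a single bond. At the saddle point the reacting atoms form a ring of six atoms, a chair: B7, C1, C4, C8, C5 and O3.

The product is `[CH2:1]=[CH:4][CH2:8][C@@H:5]([O:3][B:7](OC)OC)C(F)F`. New in it are the C8-C5 and B7-O3 bonds. C5 is now a stereocentre, drawn with one configuration, bearing O3, C8, a hydrogen and the difluoromethyl group; B7 bears three oxygens, and C1 is the methylene end of a terminal double bond.

Electronic energies in the gas phase, barriers from the complex of the two partners; both levels on geometries from B3LYP-D3(BJ)/def2-SVP. At B3LYP-D3(BJ)/def2-SVP the saddle point lies 2.0 kcal/mol below the separated molecules and above the complex to which they first bind, 9.6 kcal/mol below them: the barriers here count from that complex. One caution: in a basis of this size each partner borrows the other's basis functions once the two are close, which lowers the complex and the transition state by a few kcal/mol against the separated molecules (basis-set superposition). At B3LYP-D3(BJ)/def2-SVP this step's barrier is 7.6 kcal/mol, at B3LYP-D3(BJ)/def2-TZVP 10.4 kcal/mol: a move by +2.8 kcal/mol. The class's own record, 112 steps computed alike: a median move of +3.2 kcal/mol, eight of ten from +2.5 kcal/mol to +3.6 kcal/mol: this step lies inside that span. A next step of this class computed alike: its barrier at B3LYP-D3(BJ)/def2-SVP plus the class's median, give or take 0.7 kcal/mol, is what to expect at B3LYP-D3(BJ)/def2-TZVP: it held in eight of ten or more of these steps. On this step itself 7.6 kcal/mol with the median added gives 10.8 kcal/mol, 0.4 kcal/mol from the 10.4 kcal/mol at B3LYP-D3(BJ)/def2-TZVP: within that allowance; without the median added the miss is 2.8 kcal/mol; this step is one of the 112 steps counted.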